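`CN(C)C(=O)[CH:4]=[N+:8]=[N-:6].FC(F)[C:1]#[CH:7]>>CN(C)C(=O)[C@H:4]1[N:8]=[N:6][CH:7]=[C:1]1C(F)F`

`[CH2:4]=[N+:8]=[N-:6].FC(F)[C:1]#[CH:7]>>FC(F)[C:1]1=[CH:7][N:6]=[N:8][CH2:4]1`

Each of the two reactions drawn here, read from left to right, is a 1,3-dipolar cycloaddition of a diazo compound to an alkyne.

The single change between the two structures is the group on C4: the dimethylcarbamoyl member carries a dimethylcarbamoyl group there, and the hydrogen member carries a hydrogen atom. That group is a carbonyl carbon bonded to C4 and to a nitrogen with two methyl groups. C4 is a reacting atom, so the varied group sits directly on an atom that gains a bond. Each diazo compound has the chain C4, N8, N6, drawn with a formal positive charge on the central N8 and a formal negative charge on the terminal N6. The alkyne partner is the same in both members: C1 is triply bonded to C7, C7 bears a hydrogen, and C1 bears a difluoromethyl group. Two bonds form in each reaction, C4-C1 and N6-C7, and no bond breaks as drawn. C4-N8 drops to a single bond, and C1-C7 drops to a double bond. Each product is an uncharged five-membered ring of C4, N8, N6, C7 and C1, with N8 doubly bonded to N6. In the product of the dimethylcarbamoyl member, C4 holds the dimethylcarbamoyl group and one hydrogen; in that of the hydrogen member, it holds two hydrogens.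

Each structure is optimised at B3LYP-D3(BJ)/def2-SVP, and the harmonic frequencies are computed on it at the same level; the two barriers have one kind of zero: the separated molecules; all barriers here come from one level, B3LYP-D3(BJ)/def2-SVP, in the gas phase; at 1.0 kcal/mol or less a gap counts as too close to call; 298.15 K and 1 atm, ideal gas, are the conditions of the free energies; from two separated molecules a barrier in free energy also counts the free motion that is lost when the two move as one at the saddle point, which the electronic energy leaves out.

In electronic energy the barrier is 11.8 kcal/mol for the dimethylcarbamoyl member and 7.1 kcal/mol for the hydrogen member; the gap is 4.7 kcal/mol, and the lower barrier is the hydrogen member's.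

The dimethylcarbamoyl member comes to a barrier of 25.7 kcal/mol in free energy, the hydrogen member to one of 19.6 kcal/mol; the gap is 6.1 kcal/mol, and the lower barrier is the hydrogen member's.

Going from electronic energy to free energy, the barrier of the dimethylcarbamoyl member moves by +13.9 kcal/mol, that of the hydrogen member by +12.5 kcal/mol; taken as the hydrogen member's barrier less the dimethylcarbamoyl member's, the gap is -4.7 kcal/mol in electronic energy and -6.1 kcal/mol in free energy, a move of 1.4 kcal/mol.

With 327 pairs of 313 reactions of this class counted, the sizes of the moves have these medians: 12.8 kcal/mol for a barrier, 0.6 kcal/mol for a gap; for eight of ten gaps the move is 1.1 kcal/mol or less; counted over the 226 pairs whose gap is called in electronic energy: the same order in free energy in 196, the other order in none, too close to call in 30; this pair is among those counted.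

Where a further pair of the class comes in, carry the gap over from electronic energy to free energy unchanged and allow 1.1 kcal/mol, which covers eight cases of ten; the barriers themselves move at least twice as far: 12.8 kcal/mol in the median against 0.6 kcal/mol; none of these numbers says how accurate the harmonic treatment is.

With 1.4 kcal/mol, the move of this pair's gap lies beyond the 1.1 kcal/mol that eight of ten keep; and the order stands: the lower barrier is the hydrogen member's in electronic energy and in free energy.

How often such an estimate holds was counted on some computed cases of the class; for further cases it may hold less often.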